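`C[c:1]1[n:6][n:2][cH:3][n:11][n:7]1.CS(=O)(=O)[C:9](C)=[CH2:8]>>CS(=O)(=O)[C@:9]1(C)[C@:1]2(C)[N:6]=[N:2][C@@H:3]([N:11]=[N:7]2)[CH2:8]1`

`C[c:1]1[n:6][n:2][cH:3][n:11][n:7]1.C[C:9](C)=[CH2:8]>>C[C@:1]12[N:6]=[N:2][C@H:3]([N:11]=[N:7]1)[CH2:8][C:9]2(C)C`

The pair shown is made of two reactions of a single class: each time, from left to right as drawn, a Diels-Alder reaction of an azine with an alkene or allene.

The single change between the two structures lies on C9: the methylsulfonyl member carries a methylsulfonyl group there, and the methyl member carries a methyl group in its place. On the left-hand side of each reaction stand two molecules. One is the same in both members: a six-membered ring of four nitrogen atoms and two carbon atoms, with a methyl group on C1 and a hydrogen on C3. The other is an alkene whose C9 also bears a methyl group and whose C8 is a methylene end. On the right-hand side of each reaction stands one bicyclic molecule, with C1 and C3 as bridgeheads, joined by three bridges of two atoms each: N6-N2, N7-N11 and C9-C8. The right-hand side has two bonds that the left-hand side lacks, C1-C9 and C3-C8. No pair of atoms bonded on the left-hand side is parted. C9-C8 drops to a single bond, as do C1-N6, C1-N7, N2-C3 and N11-C3, while N6-N2 and N7-N11 rise to a double bond. On both sides the changed group is bonded directly to C9, an atom whose bonds change.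

Both reaction energies are defined alike: the difference between the separate, relaxed molecules of the two sides, with the left-hand side subtracted; the structures of reactants and products were optimised once, at B3LYP-D3(BJ)/def2-SVP, and their harmonic frequencies come from that level too; which member has the lower, that is the more negative, reaction energy is said only for differences above 1.0 kcal/mol; the level B3LYP-D3(BJ)/def2-SVP and the gas phase are common to the four reaction energies; free energy is meant at 298.15 K, with each molecule as an ideal gas at 1 atm; where two molecules become one, the free motion of two is traded for vibration in one, and the entropy so lost puts the reaction energy in free energy above the electronic one.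

The reaction energies in electronic energy are -23.4 kcal/mol (the methylsulfonyl member) and -19.8 kcal/mol (the methyl member): the methylsulfonyl member is lower in reaction energy by 3.6 kcal/mol.

The methylsulfonyl member has a reaction energy of -2.2 kcal/mol in free energy, the methyl member one of 0.0 kcal/mol; the difference comes to 2.2 kcal/mol, and the lower value belongs to the methylsulfonyl member.

On paper, the methyl member's reaction forwards and the methylsulfonyl member's backwards add up to an exchange, whose energy is the methyl member's reaction energy less the methylsulfonyl member's.

The shifts from electronic energy to free energy are +21.2 kcal/mol (the methylsulfonyl member) and +19.8 kcal/mol (the methyl member); the difference between the two changes by 1.4 kcal/mol, from +3.6 kcal/mol to +2.2 kcal/mol.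

In this class, where 319 pairs of 277 reactions are counted, the median shift of a reaction energy is 18.9 kcal/mol in size, the median change of a difference 0.6 kcal/mol; eight in ten differences change by 1.1 kcal/mol or less; a lower member can be named in electronic energy in 233 pairs: in free energy the same member is lower in 213, the other in none, and the call is too close in 20; this pair is one of the pairs counted for the class.

For one more pair from the class, the difference in electronic energy serves as the estimate in free energy, to within 1.1 kcal/mol eight times out of ten; in 213 of the 233 ranked pairs the lower member stays the same; single reaction energies are shifted at least twice as much, 18.9 kcal/mol against 0.6 kcal/mol in the median; what is measured is the change of the kind of energy, not the error of the harmonic treatment.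

This pair: a change of 1.4 kcal/mol in the difference, outside the 1.1 kcal/mol that covers eight pairs in ten; the ranking is the same both times: the methylsulfonyl member lies lower in electronic energy and in free energy.

How often such an estimate holds was counted on some computed cases of the class; for further cases it may hold less often.

With the geometries unchanged, a better level, ωB97M-V/def2-TZVP, gives electronic reaction energies of -22.8 kcal/mol for the methylsulfonyl member and -23.6 kcal/mol for the methyl member. By those values the two reaction energies are too close to rank. In free energy, by the same corrections as above, they become -1.6 kcal/mol for the methylsulfonyl member and -3.8 kcal/mol for the methyl member, so there the methyl member has the lower reaction energy, the reverse of the order found above.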